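Notes to self on the ring expansion `O[C:2]1([NH:1][N:8]=[CH2:9])C[CH2:7]1>>O[C-:2]1C[CH2:7][CH2:9][N:8]=[NH+:1]1`. Start with what the drawing shows. In `O[C:2]1([NH:1][N:8]=[CH2:9])C[CH2:7]1` the carbon C2 is part of a three-membered carbocycle and carries two groups besides: a hydroxyl group and the nitrogen N1. N1 bears one hydrogen and is bonded to N8, and N8 is doubly bonded to the terminal methylene carbon C9. C7 is one of the two ring methylene carbons next to C2. So the chain C7, C2, N1, N8, C9 runs from the small ring out to the open end of the molecule.

The product `O[C-:2]1C[CH2:7][CH2:9][N:8]=[NH+:1]1` is a six-membered ring. To get there, C7-C9 forms and C2-C7 breaks, which opens the three-membered ring and ties its freed methylene carbon to the former terminal carbon. As drawn, C9-N8 drops to a single bond, the double bond now lies between N8 and N1, and the product carries a formal negative charge on C2 and a formal positive charge on N1. The hydroxyl group stays on C2 throughout.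

The saddle point and the minima on both sides were optimised at B3LYP-D3(BJ)/def2-SVP in the gas phase; the other levels are single points on those structures. Convention for everything below: unless something else is named, an energy here is an electronic energy at B3LYP-D3(BJ)/def2-SVP in the gas phase, and a barrier is counted from the minimum at the reactant end of the path.

How high is the barrier for trading one carbon-carbon bond for another? For the geometry's own level the calculation gives a barrier of 42.9 kcal/mol in electronic energy above the minimum at the reactant end of the path at B3LYP-D3(BJ)/def2-SVP in the gas phase. Where does the product minimum lie against the reactant minimum? Here I note a reaction energy in electronic energy between the minima at the two ends of the path at B3LYP-D3(BJ)/def2-SVP in the gas phase that comes to -13.3 kcal/mol.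

Next, what does the dispersion term contribute? Computed without it, the step has a barrier of 44.1 kcal/mol in electronic energy above the minimum at the reactant end of the path at B3LYP/def2-SVP//B3LYP-D3(BJ)/def2-SVP in the gas phase. At B3LYP-D3(BJ)/def2-SVP, in electronic energy, the D3(BJ) dispersion term lowers the barrier, counted from the minimum at the reactant end of the path, by 1.2 kcal/mol. Between the end points this level has a reaction energy in electronic energy between the minima at the two ends of the path at B3LYP/def2-SVP//B3LYP-D3(BJ)/def2-SVP in the gas phase that comes to -12.7 kcal/mol.

Last level to write down: what does the remaining single point say? It yields a barrier of 49.6 kcal/mol in electronic energy above the minimum at the reactant end of the path at M06-2X/def2-TZVP//B3LYP-D3(BJ)/def2-SVP in the gas phase, alongside a reaction energy in electronic energy between the minima at the two ends of the path at M06-2X/def2-TZVP//B3LYP-D3(BJ)/def2-SVP in the gas phase that comes to -8.3 kcal/mol. As for the shift, going from B3LYP-D3(BJ)/def2-SVP to M06-2X/def2-TZVP//B3LYP-D3(BJ)/def2-SVP, in electronic energy in the gas phase, raises the barrier, counted from the minimum at the reactant end of the path, by 6.6 kcal/mol.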